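For the step `Fc1cccc([C:8](=[O:6])[CH2:9][B:7]2OCCCO2)c1>>Fc1cccc([C:8]([O:6][B:7]2OCCCO2)=[CH2:9])c1`, how high is the barrier and how large is the reaction energy at each level of theory applied to its optimised structures?

B7-O6 has to be made and B7-C9 has to be broken. In the drawing, C8-O6 drops to a single bond and C9-C8 rises to a double bond. In the reactant, B7 stands on C9, the methylene carbon beside the carbonyl carbon C8, and O6 is the carbonyl oxygen. Boron also carries a six-membered ring of itself, two oxygens and three carbons, and this ring stands unchanged on both sides of the arrow. So does the benzene ring on C8, with its fluorine meta to C8. In the product, B7 stands on O6, and C9 is the methylene end of a double bond to C8. Boron has exchanged a carbon neighbour for an oxygen neighbour. As drawn, from left to right, this step is a 1,3-shift of boron from carbon to oxygen in an alpha-boryl ketone.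

The structures come from B3LYP-D3(BJ)/def2-SVP: the saddle point and the minima on both sides were optimised there, in the gas phase. Every other level is a single point on those structures. What stays open can be put as questions. How high does the saddle point stand above the reactant? What happens to that number when the functional is exchanged and the basis set kept? What happens when the basis set is exchanged as well? And where does the product lie relative to the reactant?

Unless something else is named, an energy here is an electronic energy at B3LYP-D3(BJ)/def2-SVP in the gas phase and a barrier is counted from the reactant at its lowest located minimum. The shifts come before the barriers. The opening comparison keeps the basis set of the geometry's own level and exchanges the functional. For that pair, in electronic energy in the gas phase, the change from B3LYP-D3(BJ)/def2-SVP to ωB97X-D/def2-SVP//B3LYP-D3(BJ)/def2-SVP moves the barrier, counted from the reactant at its lowest located minimum, by 0.1 kcal/mol: the two values count as about the same. The next comparison keeps the new functional and exchanges the basis set. Here, in electronic energy in the gas phase, the change from B3LYP-D3(BJ)/def2-SVP to ωB97X-D/def2-TZVP//B3LYP-D3(BJ)/def2-SVP moves the barrier, counted from the reactant at its lowest located minimum, by 0.7 kcal/mol: the two values count as about the same. The remaining comparison takes the same functional with another basis set. There, in electronic energy in the gas phase, the change from B3LYP-D3(BJ)/def2-SVP to ωB97X-D/6-311+G(d,p)//B3LYP-D3(BJ)/def2-SVP raises the barrier, counted from the reactant at its lowest located minimum, by 2.5 kcal/mol.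

Now the barriers themselves, in the same sequence of levels. The step has to pass a barrier of 28.4 kcal/mol above the reactant at its lowest located minimum, in electronic energy at B3LYP-D3(BJ)/def2-SVP in the gas phase. With the functional exchanged, the step meets a barrier of 28.3 kcal/mol above the reactant at its lowest located minimum, in electronic energy at ωB97X-D/def2-SVP//B3LYP-D3(BJ)/def2-SVP in the gas phase. The next single point yields a barrier of 29.1 kcal/mol above the reactant at its lowest located minimum, in electronic energy at ωB97X-D/def2-TZVP//B3LYP-D3(BJ)/def2-SVP in the gas phase. The remaining single point yields a barrier of 30.9 kcal/mol above the reactant at its lowest located minimum, in electronic energy at ωB97X-D/6-311+G(d,p)//B3LYP-D3(BJ)/def2-SVP in the gas phase.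

The other end of the path remains: the product, with B7-O6 formed and B7-C9 broken, set against the reactant. The calculation assigns the step a reaction energy of -9.8 kcal/mol between the reactant and the product, each at its lowest located minimum, in electronic energy at B3LYP-D3(BJ)/def2-SVP in the gas phase. The single point with the functional exchanged gives a reaction energy of -7.7 kcal/mol between the reactant and the product, each at its lowest located minimum, in electronic energy at ωB97X-D/def2-SVP//B3LYP-D3(BJ)/def2-SVP in the gas phase. The next one gives a reaction energy of -7.8 kcal/mol between the reactant and the product, each at its lowest located minimum, in electronic energy at ωB97X-D/def2-TZVP//B3LYP-D3(BJ)/def2-SVP in the gas phase. The remaining one gives a reaction energy of -5.7 kcal/mol between the reactant and the product, each at its lowest located minimum, in electronic energy at ωB97X-D/6-311+G(d,p)//B3LYP-D3(BJ)/def2-SVP in the gas phase.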